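The forecaster has only the structures, the bonds that change, the level and the medium, and it has no number of the calculation. On the board we have the step as drawn: `[CH:5](=[CH2:1])[CH2:11][O:3][c:8]1[cH:4][c:10]2[C@]3(C#N)CCC4(OCCO4)C4[C@@H]3[C@H](OC=4)C[c:12]2c[c:7]1-c1ccccc1>>C1=C2[C@H]3[C@@]([C:10]4[C@H:4]([C:8](=[O:3])[C:7](=C[C:12]=4C[C@H]3O1)c1ccccc1)[CH2:1][CH:5]=[CH2:11])(C#N)CCC21OCCO1`. As drawn, the step is the Claisen rearrangement of an allyl aryl ether.

Let us read the board. In the reactant, O3 ties the ring carbon C8 to the allyl chain C11, C5, C1, and a phenyl group stands on C7. C4 carries a hydrogen, and its neighbour C10 is bonded to the quaternary carbon that bears the cyano group. In the product, C1 is bonded to C4, C11 and O3 are no longer bonded, the allyl double bond has moved from C1-C5 to C5-C11, and O3 is the carbonyl oxygen on C8. So C1-C4 forms and C11-O3 breaks.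

What would someone reason from this alone? The forecaster reasoned that the main cost would be giving up the benzene ring, on top of the bond reorganisation. It expected nothing to ease the step in the gas phase. The forecaster judged that the rigid polycycle beside C4 should make attack at C4 somewhat harder. The forecaster thought the cyano group would have little electronic effect, and it thought the alkyl substituents would slightly help the developing dienone. The forecaster concluded that the barrier should lie a little above that of the parent ether.

The forecaster pictured a loose, dissociative transition state with the carbon-oxygen bond well stretched. The forecaster reasoned that carbon-carbon partial bonds would be longer and that bond breaking would outpace bond making. It expected C1-C4 to be long, and longer than C11-O3, at the transition state.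

Now we turn to the calculation. The origin of the geometries and energies is a neural network potential, OrbMol v2. For the energies, barriers count from the minimum at the start of the path, as gas-phase electronic energy.

The step comes out with a barrier of 38.8 kcal/mol. The blind forecast of 37.0 kcal/mol for the barrier lies 1.8 kcal/mol under the calculated value. The step as drawn also carries a 10.7 kcal/mol reaction energy, from the first minimum to the last. One starting conformer lies behind the barrier.

Now we look at the saddle point itself. The Wiberg bond orders were taken from GFN2-xTB. In the allyl chain we find a bond order of 1.48 for C5-C11 in the transition state and a bond order of 1.45 for C1-C5. Around the ring we have a bond order of 1.19 for C8-C4, a bond order of 1.24 for C4-C10 and a bond order of 1.14 for C8-C7. The optimised structure also has a bond order of 1.52 for C10-C12 and a bond order of 1.44 for O3-C8.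

That brings us to the two bonds on which lengths were guessed. The breaking bond has a bond order of 0.32 for C11-O3. The computed structures have a C11-O3 separation of 1.44 Å at the path's reactant end and C11-O3 at 2.05 Å in the transition state. The guess of 2.13 Å for C11-O3 is 0.08 Å longer than the calculated value. The forming bond has a bond order of 0.36 for C1-C4. The computed structures put it at C1-C4 at 1.56 Å at the product end and C1-C4 at 2.14 Å in the transition structure. The forecast of 2.33 Å for C1-C4 is 0.19 Å longer than the calculated value. The potential aims to copy ωB97M-V/def2-TZVPD. The energy of the saddle point was lowered by three tenths of a kcal/mol, a correction fitted to DFT on steps of this kind.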